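Which bonds have to be made and which broken in `N#Cc1cccc(C[S:2][O:4][CH2:7][C:5]#[CH:1])c1>>N#Cc1cccc(C[S@@:2]([CH:1]=[C:5]=[CH2:7])=[O:4])c1`?

As drawn, from left to right, this step is a [2,3]-sigmatropic rearrangement of a propargylic sulfenate to an allenyl sulfoxide.

What is made and what is broken? The bond to make is C1-S2, between the terminal alkyne carbon and sulfur. The bond to break is C7-O4, between the propargylic methylene carbon and oxygen.

What stands at these atoms in the reactant, `N#Cc1cccc(C[S:2][O:4][CH2:7][C:5]#[CH:1])c1`? S2 is a divalent sulfur bearing O4 and a benzylic methylene group. That methylene group links it to a benzene ring, which carries a cyano group meta to the methylene group. O4 joins S2 to C7, C7 is bonded to C5, and C5 is triple-bonded to C1, which bears the one alkyne hydrogen. The reacting atoms run as an open chain from S2 through O4, C7 and C5 to C1.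

What happens to the bonds along that chain? C1-C5 drops from a triple to a double bond. C5-C7 rises to a double bond, and O4-S2 rises to a double bond. At the saddle point the reacting atoms form a ring of five atoms. The benzylic methylene group, the benzene ring and the cyano group keep their bonds as drawn.

What is new in the product, `[CH2:7]=[C:5]=[CH:1][S@@:2](=[O:4])Cc1cccc(C#N)c1`? It has an allene unit, with a terminal methylene group at C7 and one hydrogen on C1. Its sulfur is a sulfoxide sulfur bearing oxygen, the allene carbon C1 and the benzylic carbon, and it is drawn as a stereocentre.

The geometries come from B3LYP-D3(BJ)/def2-SVP; the barriers, electronic energies in the gas phase, count from the reactant at its lowest located minimum. Between M06-2X/def2-TZVP and ωB97M-V/def2-TZVP this step's barrier moves by -1.8 kcal/mol: from 26.5 kcal/mol to 24.7 kcal/mol. Eight of ten of the 66 steps of its class computed alike show a move between -2.5 kcal/mol and -1.5 kcal/mol, with a median of -1.8 kcal/mol: this step lies inside that span. For a next step of this class computed alike: add the class's median to the barrier at M06-2X/def2-TZVP and allow for 0.7 kcal/mol: in eight of ten or more of these steps the sum lay that near the barrier at ωB97M-V/def2-TZVP. For this step the sum is 24.7 kcal/mol and the barrier at ωB97M-V/def2-TZVP 24.7 kcal/mol: 0.0 kcal/mol apart, within the allowance; with nothing added the two barriers lie 1.8 kcal/mol apart; this step is one of the 66 steps counted.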